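`CC[N:1]=[N+:9]=[N-:3].CC(=O)OCC[C:5]#[CH:4]`

N1-C5 and N3-C4 are the two bonds that have to be made in `CC[N:1]=[N+:9]=[N-:3].CC(=O)OCC[C:5]#[CH:4]>>CC[n:1]1[n:9][n:3][cH:4][c:5]1CCOC(C)=O`, and none is drawn as breaking. The azide `CC[N:1]=[N+:9]=[N-:3]` supplies N1, which bears the ethyl group, the central N9 and the terminal N3. The alkyne `[CH:4]#[C:5]CCOC(C)=O` supplies C5 and C4, joined by a triple bond; C4 carries a hydrogen, and C5 carries the group that is varied. In the product `CC[n:1]1[n:9][n:3][cH:4][c:5]1CCOC(C)=O`, N1 is bonded to C5, N3 is bonded to C4, and N1, N9, N3, C4 and C5 stand in one ring. The second reaction takes the same azide with `[CH:4]#[C:5]Cc1cccnc1` and gives `CC[n:1]1[n:9][n:3][cH:4][c:5]1Cc1cccnc1`. In the acetoxymethyl member, the group on C5 is a chain of two methylene units ending in the acetate oxygen; in the 3-pyridyl member, it is one methylene unit joined to a pyridine ring. The change sits on C5, an atom that gains a bond, and next to C4, the other carbon that gains one.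

What does this change do to the barrier? Does it touch N1-C5, the bond at the substituted carbon, or does it reach across to N3-C4 as well? How is charge placed on the reacting atoms, and where does each reaction end? What follows is electronic energy at ωB97M-V/def2-TZVP on geometries from B3LYP-D3(BJ)/def2-SVP in the gas phase wherever nothing else is named, with each barrier counted from the separated molecules. In the calculation, from the acetoxymethyl member to the 3-pyridyl member the barrier in electronic energy above the separated molecules at ωB97M-V/def2-TZVP//B3LYP-D3(BJ)/def2-SVP in the gas phase goes down by 2.5 kcal/mol, from 19.1 kcal/mol to 16.6 kcal/mol.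

The transition states come next, with the bond at C5 and then the bond at C4 as the points to examine. Here, by bond order is meant the Wiberg bond order in the IAO basis, by charge the IAO charge, at B3LYP-D3(BJ)/def2-SVP. How long are the two new bonds in the optimised structures? N3-C4 at the transition state of the acetoxymethyl member, 2.10 Å, is shorter than N1-C5, 2.24 Å. The other structure gives its own pair: N3-C4 at the transition state of the 3-pyridyl member, 2.12 Å, is shorter than N1-C5, 2.22 Å. How far has each new bond come? N3-C4 and N1-C5 are about equally far along at the transition state of the acetoxymethyl member, and at the transition state of the 3-pyridyl member, N3-C4 and N1-C5 are about equally far along. On the position along the path, the transition state is early in both members. Set side by side, the two members are about the same in the N1-C5 distance, the N3-C4 distance, the charge on N1, the charge on N3, the charge on C5 and the charge on C4, all at the transition state.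

Where does each step end? The ring product of the first reaction comes to a reaction energy for the acetoxymethyl member of -76.9 kcal/mol in electronic energy between the separate, relaxed molecules of the two sides at ωB97M-V/def2-TZVP//B3LYP-D3(BJ)/def2-SVP in the gas phase. The second reaction has a reaction energy for the 3-pyridyl member of -77.9 kcal/mol in electronic energy between the separate, relaxed molecules of the two sides at ωB97M-V/def2-TZVP//B3LYP-D3(BJ)/def2-SVP in the gas phase. Last comes the pair of barriers from the method that supplied the geometries: the barrier in electronic energy above the separated molecules at B3LYP-D3(BJ)/def2-SVP in the gas phase for the 3-pyridyl member, 10.2 kcal/mol, is lower than that for the acetoxymethyl member, 12.0 kcal/mol.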